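The reactant is an open chain: a carbon-carbon double bond that bears two amino groups on one carbon is joined through a secondary amine nitrogen to a methylene group, and this methylene group carries a carboxylic acid group. The product holds a three-membered ring of two carbons and one nitrogen, an aziridine, next to a carbon with both amino groups and the acid group. The labelled reaction is `N[C:1](N)=[CH:5]N[CH2:9][C:2](=O)O>>N[C:1](N)([C:2](=O)O)[C@H:5]1N[CH2:9]1`. C9-C5 forms, C2-C1 forms and C9-C2 breaks.

In the order reactant end of the path, transition state, product end, the bonds that change have these Wiberg orders (IAO basis, at B3LYP-D3(BJ)/def2-SVP): C9-C5 0.01, 0.33, 0.98; C2-C1 0.00, 0.69, 0.90; C9-C2 0.94, 0.58, 0.00; C1-C5 1.65, 1.03, 0.94.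

C2 is the carbon of the carboxylic acid group and C1 the carbon with the two amino groups, while C9 is the methylene carbon beside the amine nitrogen; of the bonds that form or break, C2-C1, which forms, has come furthest at the transition state, 77% of its change in bond order, and C9-C5, which forms, least, 33%. A synchronicity of 1 would mean that the bonds that form or break (C9-C5, C2-C1 and C9-C2) have all gone through the same share of their change in bond order at the transition state; it is 0.73, and the bonds that only change their order are not counted in it.

The IAO charges on the labelled atoms, at B3LYP-D3(BJ)/def2-SVP, in e, again at the reactant end of the path, the transition state and the product end: C9 -0.18, -0.24, -0.18; C2 0.51, 0.45, 0.50; C1 0.21, 0.15, 0.19; C5 -0.23, 0.16, -0.05.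

C5 is the alkene carbon that carries one hydrogen and the amine nitrogen, and in the product it is a member of the aziridine ring. In the calculation, C5 is more positive at the transition state than at either end of the path: by 0.39 e than at the reactant end, by 0.21 e than at the product end. Reactant end of the path, transition state, product end: in that order, the sum of the Wiberg orders of the changing bonds that end at one atom: C5 (C9-C5 and C1-C5): 1.66, 1.36, 1.92, the transition state's the lowest of the three. Lowest at the transition state, by 0.10 or more against both ends, in 84, neither lowest nor highest by that much in 15, highest in 1: that is how the sum of the orders of an atom's changing bonds stands in every 100 labelled carbon and hydrogen atoms, in the steps computed for this set as this one was, that have two or more such bonds and are more positive at the transition state than at either end of the path; C5 is among the 84 with the lowest sum at the transition state.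

At the transition state the reacting atoms C1, C5, C9 and C2 form a ring of four atoms, in which the acid group passes from the methylene carbon to the diamino carbon. For this step the calculation gives a barrier of 92.1 kcal/mol in electronic energy above the minimum at the reactant end of the path at ωB97M-V/def2-TZVP//B3LYP-D3(BJ)/def2-SVP in the gas phase.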